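What sits on the reacting atoms? The drawing gives `[CH:7]#[N+:6][CH2-:3].C[C:8]#[C:1]c1cccc(Cl)c1>>C[C:8]1=[C:1](c2cccc(Cl)c2)[CH:7]=[N:6][CH2:3]1`. Both ends of the ylide are bonded to N6: C7 carries one hydrogen, and C3 is a methylene end with the formal negative charge beside the formally positive N6. On the alkyne, C8 bears a methyl group and C1 bears a phenyl ring with chlorine in the meta position.

Which bonds change? The step drawn here, read from left to right, is a 1,3-dipolar cycloaddition of a nitrile ylide to an alkyne. Two bonds form, C7-C1 and C3-C8. The product is a five-membered ring with one nitrogen, a carbon-nitrogen double bond and a carbon-carbon double bond.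

How high should the barrier be, and how far down should the step go? The forecaster judged this dipole very reactive, with a small intrinsic barrier. It reasoned that substituents on both alkyne carbons would push the barrier somewhat above that of a terminal alkyne. The aryl conjugation with the triple bond should also be partly disrupted on the way up. The step itself should run strongly downhill. The forecaster reasoned that two strong new bonds would replace weak pi bonding in a high-energy dipole. The methyl and aryl groups were thought to give back a little of that gain.

What does the calculation find at the saddle point? The level is ωB97M-V/def2-TZVP//B3LYP-D3(BJ)/def2-SVP in the gas phase and the energies are given in electronic energy, unless something else is named; a barrier is counted from the separated molecules. Reaching the saddle point takes an 11.5 kcal/mol barrier in electronic energy above the separated molecules at ωB97M-V/def2-TZVP//B3LYP-D3(BJ)/def2-SVP in the gas phase. The blind forecast of 13.0 kcal/mol for the barrier in electronic energy above the separated molecules at ωB97M-V/def2-TZVP//B3LYP-D3(BJ)/def2-SVP in the gas phase lies 1.5 kcal/mol over the calculated value and counts as a hit.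

How does that number change with the kind of energy? Nuclear motion enters with a 12.5 kcal/mol barrier in electronic energy with zero-point energy above the separated molecules at ωB97M-V/def2-TZVP//B3LYP-D3(BJ)/def2-SVP in the gas phase. Enthalpy comes next, with a 12.0 kcal/mol barrier in enthalpy above the separated molecules at ωB97M-V/def2-TZVP//B3LYP-D3(BJ)/def2-SVP in the gas phase. The free energy then shows a 24.2 kcal/mol barrier in free energy (harmonic, 1 atm) above the separated molecules at ωB97M-V/def2-TZVP//B3LYP-D3(BJ)/def2-SVP in the gas phase. The treatment of the low modes brings a 24.7 kcal/mol barrier in free energy (low modes after Grimme, 1 atm) above the separated molecules at ωB97M-V/def2-TZVP//B3LYP-D3(BJ)/def2-SVP in the gas phase. The standard state of a dissolved molecule's free energy is a fixed reference concentration, and that of a gas a fixed reference pressure. On the concentration scale, the harmonic treatment has a 22.3 kcal/mol barrier in free energy (harmonic, 1 M) above the separated molecules at ωB97M-V/def2-TZVP//B3LYP-D3(BJ)/def2-SVP in the gas phase. The low-mode treatment has a 22.8 kcal/mol barrier in free energy (low modes after Grimme, 1 M) above the separated molecules at ωB97M-V/def2-TZVP//B3LYP-D3(BJ)/def2-SVP in the gas phase.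

Where does the step lead? The path ends on a reaction energy of -89.7 kcal/mol in electronic energy between the minima at the two ends of the path at ωB97M-V/def2-TZVP//B3LYP-D3(BJ)/def2-SVP in the gas phase. The same two minima show a reaction energy of -83.8 kcal/mol in electronic energy between the minima at the two ends of the path at B3LYP-D3(BJ)/def2-SVP in the gas phase. The separated sides reach a reaction energy of -93.4 kcal/mol in electronic energy between the separate, relaxed molecules of the two sides at ωB97M-V/def2-TZVP//B3LYP-D3(BJ)/def2-SVP in the gas phase. The blind forecast of -68.0 kcal/mol for the reaction energy in electronic energy between the separate, relaxed molecules of the two sides at ωB97M-V/def2-TZVP//B3LYP-D3(BJ)/def2-SVP in the gas phase lies 25.4 kcal/mol over the calculated value.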